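The bonds to be made and broken carry their atom labels in the reaction as drawn: `[BH3-:9][NH3+:7].N#Cc1cccc([C:2](C(F)F)=[O:8])c1>>[BH2:9][NH2:7].N#Cc1cccc([C@H:2](C(F)F)[OH:8])c1`. As drawn, from left to right, this step is a transfer of two hydrogens from an amine borane to a carbonyl group. Two bonds form, H7-O8 and H9-C2, and two break, H7-N7 and B9-H9. Two molecules stand on the left. One of them, `[BH3-:9][NH3+:7]`, is ammonia borane: N7 carries three hydrogens and a formal positive charge, B9 carries three hydrogens and a formal negative charge, and a single bond joins these two atoms. H7 is one of the three hydrogens on N7, and H9 is one of the three on B9. The other molecule, `N#Cc1cccc([C:2](C(F)F)=[O:8])c1`, is a ketone. Its carbonyl carbon C2 is double-bonded to O8 and carries two carbon groups, a difluoromethyl group and a six-membered benzene ring. A cyano group stands on that ring, meta to the ring carbon that bears C2. In the ketone, neither C2 nor O8 bears a hydrogen. H7 passes from N7 to O8, and H9 passes from B9 to C2. C2-O8 drops to a single bond. The two atoms that give up a hydrogen, N7 and B9, are bonded to each other, and the two atoms that take one up, C2 and O8, are bonded to each other as well. The difluoromethyl group, the ring and the cyano group stay as drawn. New on the right are the alcohol `N#Cc1cccc([C@@H:2]([OH:8])C(F)F)c1`, with the former H9 on C2, the former H7 on O8 and one hand drawn at C2, and the uncharged `[BH2:9][NH2:7]`, with two hydrogens each on B9 and N7. The geometries come from B3LYP-D3(BJ)/def2-SVP; the barriers, electronic energies in the gas phase, count from the complex of the two partners. The two molecules first bind to a complex that lies 5.3 kcal/mol below them at B3LYP/def2-SVP; from the separated molecules the saddle point stands at 1.3 kcal/mol: the barriers here count from the complex, where the climb starts. Keep basis-set superposition in mind: with a double-zeta basis, partners that sit close use each other's basis functions, so the complex and the saddle point both come out a few kcal/mol too low relative to the separated molecules. -1.0 kcal/mol: by so much this step's barrier moves from B3LYP/def2-SVP, 6.6 kcal/mol, to B3LYP-D3(BJ)/def2-SVP, 5.6 kcal/mol. Eight of ten of the 155 steps of its class computed alike show a move between -2.3 kcal/mol and -0.7 kcal/mol, with a median of -1.3 kcal/mol: this step lies inside that span. What to allow for on a next step of this class computed alike: 1.0 kcal/mol around the barrier at B3LYP/def2-SVP with the class's median added, as in eight of ten or more of these steps. For this step too the sum came within the allowance: 5.3 kcal/mol, 0.3 kcal/mol from its barrier at B3LYP-D3(BJ)/def2-SVP; without the median added the miss is 1.0 kcal/mol; this step is one of the 155 steps counted.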